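`COC(=O)[C:7]#[N+:6][N-:5]C.N#C[C:1]#[C:9]C#N`

Notes to self on this cycloaddition. Two bonds have to be made: C7-C1 forms and N5-C9 forms. Nothing is broken outright. In the drawing, C7-N6 goes from a triple bond to a bond inside the ring, and the alkyne bond C1-C9 becomes a ring bond as well.

The partners are `COC(=O)[C:7]#[N+:6][N-:5]C` and `N#C[C:1]#[C:9]C#N`. In the three-atom unit, C7 carries the methyl ester group, N6 bears the formal positive charge, and N5 bears the formal negative charge and a methyl group. The alkyne has a cyano group on C1 and one on C9, so its two ends are alike as drawn. Joining C7 to C1 and N5 to C9 closes a five-membered ring, `COC(=O)[c:7]1[n:6][n:5](C)[c:9](C#N)[c:1]1C#N`, with the ester on C7, the methyl on N5 and the two cyano groups on neighbouring carbons.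

Convention for everything below: the level is B3LYP-D3(BJ)/def2-SVP in the gas phase and the energies are given in electronic energy, unless something else is named; a barrier is counted from the complex of the two partners. The saddle point and the minima on both sides of it were optimised there; every other level named below is a single point on those structures.

Questions I want answered. How high is the barrier at the geometry's own level? What does each of the other levels make of the same saddle point? How much energy is set free between the two end minima at each level? And what does the dispersion term alone do to the barrier?

Barriers to start with: with the saddle point and the minima on both sides kept as optimised at B3LYP-D3(BJ)/def2-SVP, the barrier in electronic energy above the complex of the two partners in the gas phase comes to 5.6 kcal/mol at B3LYP-D3(BJ)/def2-SVP, 7.5 kcal/mol at B3LYP/def2-SVP, 6.8 kcal/mol at ωB97X-D/def2-SVP and 7.6 kcal/mol at ωB97X-D/def2-TZVP.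

Now the reaction energies, same order of levels. At the geometry's own level the calculation gives a reaction energy in electronic energy between the minima at the two ends of the path at B3LYP-D3(BJ)/def2-SVP in the gas phase that comes to -104.0 kcal/mol. With the dispersion term left out there is a reaction energy in electronic energy between the minima at the two ends of the path at B3LYP/def2-SVP//B3LYP-D3(BJ)/def2-SVP in the gas phase that comes to -101.9 kcal/mol. The next level yields a reaction energy in electronic energy between the minima at the two ends of the path at ωB97X-D/def2-SVP//B3LYP-D3(BJ)/def2-SVP in the gas phase that comes to -116.9 kcal/mol. With the triple-zeta basis set the computed value is a reaction energy in electronic energy between the minima at the two ends of the path at ωB97X-D/def2-TZVP//B3LYP-D3(BJ)/def2-SVP in the gas phase that comes to -111.2 kcal/mol.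

Then the shifts against the geometry's own level, for the barrier only. On the dispersion term: at B3LYP-D3(BJ)/def2-SVP, in electronic energy, the D3(BJ) dispersion term lowers the barrier, counted from the complex of the two partners, by 1.9 kcal/mol. For the other functional in the same basis set: in electronic energy in the gas phase, the change from B3LYP-D3(BJ)/def2-SVP to ωB97X-D/def2-SVP//B3LYP-D3(BJ)/def2-SVP raises the barrier, counted from the complex of the two partners, by 1.2 kcal/mol. And for the last level: in electronic energy in the gas phase, the change from B3LYP-D3(BJ)/def2-SVP to ωB97X-D/def2-TZVP//B3LYP-D3(BJ)/def2-SVP raises the barrier, counted from the complex of the two partners, by 2.0 kcal/mol.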